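`C[CH:5]=[O:2].N[C:7](N)=[N:8]O`

The bonds to be made and those to be reduced in order lie between the labelled atoms C5, O2, C7 and N8 of `C[CH:5]=[O:2].N[C:7](N)=[N:8]O>>C[CH:5]1[O:2][C:7](N)(N)[N:8]1O`. In this step a carbon-nitrogen bond forms, a carbon-oxygen bond forms, a carbon-nitrogen double bond becomes a single bond and a carbon-oxygen double bond becomes a single bond; the steps of its class, steps that start from two molecules, taken from a public data set and computed anew, all share this pattern of bonds between the same elements. In the steps of one class the same bonds change and the same ones share an atom; the members have at most 9 non-hydrogen atoms. One reactant is acetaldehyde: C5 bears a methyl group and a hydrogen atom and is double-bonded to O2. The other reactant is hydroxyguanidine: C7 bears two amino groups and is double-bonded to N8, and N8 bears a hydroxy group. Neither molecule contains a ring. C5, the carbonyl carbon of the aldehyde, bonds to N8 of the other molecule, and O2 bonds to C7: C5-N8 forms and O2-C7 forms. In the same step C5-O2 drops to a single bond and C7-N8 drops to a single bond. At the saddle point C5, O2, C7 and N8 make up a ring of four atoms. The product is a saturated four-membered ring closed by the two new bonds, with the sequence C5, O2, C7, N8. In it C5 bears the methyl group and one hydrogen atom beside O2 and N8, C7 bears two amino groups beside O2 and N8, and N8 bears the hydroxy group. The two barriers told here count from the separated molecules; in this class two molecules meet at the saddle point; all at B3LYP-D3(BJ)/def2-SVP in the gas phase, the geometries and harmonic frequencies too. The zero-point energy is the vibrational energy left at absolute zero; the saddle point's share less the starting point's is added to the electronic barrier. For this step the calculation gives 26.8 kcal/mol in electronic energy and 28.6 kcal/mol with zero-point energy: its correction is +1.8 kcal/mol. 46 steps of the class are counted: their median correction is +1.6 kcal/mol, and four of five run from +0.9 kcal/mol to +2.3 kcal/mol; this step's correction lies inside that range. With only the electronic barrier of a further step in hand: add 1.6 kcal/mol, keep 0.7 kcal/mol as margin; at least four of five counted steps lay inside. On this step the rule predicts 28.4 kcal/mol, the calculation finds 28.6 kcal/mol, 0.2 kcal/mol away, inside the margin.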